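`C=C[C:8]#[N+:7][O-:6].COC[C:1]#[CH:2]>>C=C[c:8]1[n:7][o:6][cH:2][c:1]1COC`

`C=C[C:8]#[N+:7][O-:6].CC(C)(C)[C:1]#[CH:2]>>C=C[c:8]1[n:7][o:6][cH:2][c:1]1C(C)(C)C`

Each of the two reactions drawn here, read from left to right, is a 1,3-dipolar cycloaddition of a nitrile oxide to an alkyne.

Same in both members: the nitrile oxide, a chain of C8, N7 and O6 with a vinyl group on C8, a formal plus charge on N7 and a formal minus charge on O6. The partner in each is a terminal alkyne, with C1 triple-bonded to C2 and a hydrogen on C2. The drawn bond changes are the same too: two bonds form, C8-C1 and O6-C2, so C8 of the nitrile oxide ends up on the substituted alkyne carbon and O6 on the terminal one. Nothing breaks as drawn. C8-N7 is drawn triple on the left and double on the right; C1-C2 likewise. The one change is the group on C1. In the methoxymethyl member it is a methylene carbon carrying a methoxy oxygen; in the tert-butyl member it is a quaternary carbon carrying three methyl groups. In each member the group stands directly on C1, an atom that takes on one of the new bonds. The products are five-membered rings with C8, N7, O6, C2 and C1 in that order around the ring, a vinyl group on C8, a hydrogen on C2 and each member's own group on C1.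

The two barriers have the same kind of zero: the separated molecules; the level B3LYP-D3(BJ)/def2-SVP and the gas phase apply to every barrier here; which barrier is the lower is said only for gaps over 1.0 kcal/mol; each structure is optimised at B3LYP-D3(BJ)/def2-SVP, and the harmonic frequencies are computed on it at the same level; 298.15 K and 1 atm, ideal gas, are the conditions of the free energies; two freely moving molecules have become one body at the saddle point, which trades translation and rotation for vibration, and the free energy counts this trade where the electronic energy does not.

The methoxymethyl member's barrier stands at 9.0 kcal/mol and the tert-butyl member's at 15.1 kcal/mol in electronic energy, a gap of 6.1 kcal/mol with the methoxymethyl member as the lower.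

In free energy one finds a barrier of 22.3 kcal/mol for the methoxymethyl member and of 27.5 kcal/mol for the tert-butyl member: the methoxymethyl member has the lower barrier, by 5.2 kcal/mol.

The methoxymethyl member's barrier moves by +13.3 kcal/mol from electronic energy to free energy, the tert-butyl member's by +12.4 kcal/mol: the gap (the tert-butyl member's barrier less the methoxymethyl member's) goes from +6.1 kcal/mol to +5.2 kcal/mol and so moves by 0.9 kcal/mol.

Over 182 counted pairs, made of 139 reactions of this class, a single barrier moves by a median of 12.2 kcal/mol, the gap of a pair by a median of 0.6 kcal/mol, signs left aside; eight of ten gaps stay within 1.2 kcal/mol; 99 of the pairs have a gap that is called in electronic energy: in free energy the order is kept in 81 of these, turned round in 1 and too close to call in 17; the count takes in this pair too.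

Where a further pair of the class comes in, the gap in free energy is usually found within 1.2 kcal/mol of the gap in electronic energy; a barrier by itself moves by 12.2 kcal/mol in the median, at least twice as far as a gap (0.6 kcal/mol); the 1.2 kcal/mol comes from the spread of the gaps' moves and says nothing of the error of the harmonic treatment.

Worked on this pair: a move of 0.9 kcal/mol, within the allowance of 1.2 kcal/mol; the order of the two holds, with the methoxymethyl member the lower in electronic energy as in free energy.

How often such an estimate holds was counted on some computed cases of the class; for further cases it may hold less often.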